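`O=C(c1ccco1)[CH:5]=[CH2:8].C[C:9](=[O:6])[O:4][OH:3]`

Notes to self, peracid epoxidation of the furyl vinyl ketone. Bookkeeping: C8-O3 forms and C5-O3 forms, which puts O3 across the old alkene. H3-O6 forms as well. O3-H3 breaks and O3-O4 breaks. In the drawing C8-C5 drops to a single bond, O4-C9 rises to a double bond, and C9-O6 drops to a single bond. The whole thing, labelled, is `O=C(c1ccco1)[CH:5]=[CH2:8].C[C:9](=[O:6])[O:4][OH:3]>>O=C(c1ccco1)[C@H:5]1[CH2:8][O:3]1.C[C:9]([OH:6])=[O:4]`.

Reading the structures: the alkene partner is `C=CC(=O)c1ccco1`, with the vinyl group attached to a ketone carbon that also carries a furan ring. The oxidant is `C[C:9](=[O:6])[O:4][OH:3]`; its terminal oxygen O3 carries H3 and is bonded to O4. O3 ends up in the three-membered ring of `O=C(c1ccco1)[C@H:5]1[CH2:8][O:3]1`. H3 moves across to the former carbonyl oxygen O6, and the leftover fragment is `C[C:9](=[O:4])[OH:6]`. The two oxygens of the acid swap their roles: O6 becomes the hydroxyl oxygen, O4 the carbonyl oxygen. In the saddle point that was located, the ketone's carbonyl group is s-cis to the reacting double bond.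

Geometries of the saddle point and of the minima on both sides were optimised at B3LYP-D3(BJ)/def2-SVP; every other level below is a single point on those structures. Convention for the energies: what follows is electronic energy at B3LYP-D3(BJ)/def2-SVP in the gas phase wherever nothing else is named, with each barrier counted from the separated molecules.

Questions I want answered for later. How high is the barrier at the geometry's own level? What does the dispersion term do to it? What do the other levels give on these same structures, and how much energy does the step release at each?

The optimisation level gives a 15.3 kcal/mol barrier in electronic energy above the separated molecules at B3LYP-D3(BJ)/def2-SVP in the gas phase. The step comes with a reaction energy in electronic energy between the separate, relaxed molecules of the two sides at B3LYP-D3(BJ)/def2-SVP in the gas phase that comes to -44.1 kcal/mol.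

Next, the same method with the correction left off, where I find an 18.7 kcal/mol barrier in electronic energy above the separated molecules at B3LYP/def2-SVP//B3LYP-D3(BJ)/def2-SVP in the gas phase. As for the correction itself, at B3LYP-D3(BJ)/def2-SVP, in electronic energy, the D3(BJ) dispersion term lowers the barrier, counted from the separated molecules, by 3.5 kcal/mol. The energy of reaction here is a reaction energy in electronic energy between the separate, relaxed molecules of the two sides at B3LYP/def2-SVP//B3LYP-D3(BJ)/def2-SVP in the gas phase that comes to -43.6 kcal/mol.

Then a different level, which yields a 28.7 kcal/mol barrier in electronic energy above the separated molecules at M06-2X/6-31G(d)//B3LYP-D3(BJ)/def2-SVP in the gas phase. For the shift: set against B3LYP-D3(BJ)/def2-SVP, M06-2X/6-31G(d)//B3LYP-D3(BJ)/def2-SVP raises the barrier, counted from the separated molecules, by 13.4 kcal/mol, both in electronic energy in the gas phase. Across the step, the single points produce a reaction energy in electronic energy between the separate, relaxed molecules of the two sides at M06-2X/6-31G(d)//B3LYP-D3(BJ)/def2-SVP in the gas phase that comes to -50.6 kcal/mol.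

Finally the remaining level, with a 27.3 kcal/mol barrier in electronic energy above the separated molecules at ωB97X-D/def2-TZVP//B3LYP-D3(BJ)/def2-SVP in the gas phase. Across the step it has a reaction energy in electronic energy between the separate, relaxed molecules of the two sides at ωB97X-D/def2-TZVP//B3LYP-D3(BJ)/def2-SVP in the gas phase that comes to -47.8 kcal/mol. For the shift: set against B3LYP-D3(BJ)/def2-SVP, ωB97X-D/def2-TZVP//B3LYP-D3(BJ)/def2-SVP raises the barrier, counted from the separated molecules, by 12.1 kcal/mol, both in electronic energy in the gas phase.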